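`CC(=O)OC[C:10](=[C:6]=[O:5])[C:2](C)=[O:4].[CH2:7]=[O:3]>>CC(=O)OC[C:10]1=[C:2](C)[O:4][CH2:7][O:3][C:6]1=[O:5]`

`C[C:2](=[O:4])[C:10](c1cccnc1)=[C:6]=[O:5].[CH2:7]=[O:3]>>C[C:2]1=[C:10](c2cccnc2)[C:6](=[O:5])[O:3][CH2:7][O:4]1`

One class holds both reactions shown: taken from left to right as drawn, either one is a [4+2] cycloaddition of an alpha-oxoketene with a carbonyl compound to a 1,3-dioxin-4-one.

Same in the acetoxymethyl member and the 3-pyridyl member: the left-hand side is two molecules, an alpha-oxoketene and formaldehyde. Formaldehyde brings C7 double-bonded to O3. In the ketene, C10 is double-bonded to C6, C6 is double-bonded to O5, and C10 also carries the acetyl carbon C2, with O4 as its carbonyl oxygen. The right-hand side of each is one molecule, with a six-membered ring that holds two ring oxygens. Its ring atoms, in sequence, are C10, C2, O4, C7, O3 and C6.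

Now the bonds, once for both. The right-hand side has two bonds that the left-hand side lacks: O4-C7 forms and C6-O3 forms. No pair of atoms bonded on the left-hand side comes apart. C10-C6 drops to a single bond, O4-C2 drops to a single bond and C7-O3 drops to a single bond, while C2-C10 rises to a double bond.

The one changed group is on C10: acetoxymethyl in the acetoxymethyl member, 3-pyridyl in the 3-pyridyl member. C10 is itself an atom whose bonds change, so the group sits directly on such an atom: on the left-hand side on the carbon double-bonded to C6, on the right-hand side on the ring carbon double-bonded to C2.

One definition serves both members: right-hand side less left-hand side, taken between the separate, relaxed molecules of the two sides; the same structures, those optimised at B3LYP-D3(BJ)/def2-SVP, are used at both levels; lower means more negative or less positive, and a lower member is named only where the two differ by more than 1.0 kcal/mol; what is compared throughout is the electronic reaction energy in the gas phase.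

At B3LYP-D3(BJ)/def2-SVP the acetoxymethyl member shows a reaction energy of -36.4 kcal/mol, the 3-pyridyl member one of -38.4 kcal/mol; the two differ by 2.0 kcal/mol, with the 3-pyridyl member the lower.

Taken at B3LYP-D3(BJ)/def2-TZVP, the reaction energy is -29.3 kcal/mol in the acetoxymethyl member's case and -31.4 kcal/mol in the 3-pyridyl member's; the two differ by 2.1 kcal/mol, with the 3-pyridyl member the lower.

Run the 3-pyridyl member's reaction forwards and the acetoxymethyl member's backwards, on paper: the energy of that exchange is the 3-pyridyl member's reaction energy less the acetoxymethyl member's.

The step from B3LYP-D3(BJ)/def2-SVP to B3LYP-D3(BJ)/def2-TZVP changes the reaction energy of the acetoxymethyl member by +7.1 kcal/mol and that of the 3-pyridyl member by +7.0 kcal/mol: the difference goes from -2.0 kcal/mol to -2.1 kcal/mol, a change of 0.1 kcal/mol.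

Within the class (824 counted pairs from 468 reactions), a reaction energy shifts by 7.5 kcal/mol in the median, a difference by 0.5 kcal/mol (sizes only); eight in ten differences change by 1.0 kcal/mol at most; a lower member is named at B3LYP-D3(BJ)/def2-SVP in 551 pairs; at B3LYP-D3(BJ)/def2-TZVP that member stays lower in 502, gives way in none, and the call is too close in 49; that count includes this pair.

For a pair of the class that was not counted, take the difference as it stands at B3LYP-D3(BJ)/def2-SVP and use that value at B3LYP-D3(BJ)/def2-TZVP: eight pairs out of ten stay within 1.0 kcal/mol; of the 551 ranked pairs the ranking survives in 502; for a single reaction energy the median shift is 7.5 kcal/mol, two times the difference's 0.5 kcal/mol or more; what is measured is the change of level, not the error of either level.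

In this pair the difference changes by 0.1 kcal/mol, within the rule's 1.0 kcal/mol; the 3-pyridyl member stays the lower member, at B3LYP-D3(BJ)/def2-SVP and at B3LYP-D3(BJ)/def2-TZVP.

How often such an estimate holds was counted on some computed cases of the class; for further cases it may hold less often.

B3LYP-D3(BJ)/def2-TZVP puts the reaction energies too high: on the same geometries ωB97M-V/def2-TZVP gives -35.1 kcal/mol for the acetoxymethyl member and -37.5 kcal/mol for the 3-pyridyl member.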